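`CCC(=O)[C:6]#[N+:1][S-:4].CN(C)C(=O)[C:3]#[N:2]`

Two bonds have to be made, C6-N2 and S4-C3, in the reaction `CCC(=O)[C:6]#[N+:1][S-:4].CN(C)C(=O)[C:3]#[N:2]>>CCC(=O)[c:6]1[n:1][s:4][c:3](C(=O)N(C)C)[n:2]1`. Both new bonds join the two reactants, and every atom of both reactants stays in the product, so nothing departs. The triple bonds C6-N1 and N2-C3 are drawn in the reactants, and each pair of atoms is still bonded in the product. As drawn, from left to right, this step is a 1,3-dipolar cycloaddition of a nitrile sulfide to a cyano group. Partner A is `CCC(=O)[C:6]#[N+:1][S-:4]`, which bears N1, S4 and C6, and partner B is `CN(C)C(=O)[C:3]#[N:2]`, which bears N2 and C3. In partner A the chain runs C6, N1, S4, with a formal positive charge on N1 and a formal negative charge on S4, and a propanoyl group stands on C6. In partner B the carbonyl carbon of a dimethylamide group stands on C3, and N2 is the terminal atom of the cyano group. The product is a ring of five atoms, and each of its two ring carbons carries one carbonyl group.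

Several questions are open from these drawings. Do the two new bonds arise over one saddle point, or does an intermediate stand between them? How far has each bond come at the transition state? Which partner gives up electrons, and what does it cost to bend each one into shape?

The path runs in one stage. The saddle point carries a single imaginary frequency of 231i cm-1. In that motion, of the stretching of the two forming bonds in the imaginary mode, C6-N2 makes up 59%, and of the stretching of the two forming bonds in the imaginary mode, S4-C3 makes up 41%. The optimised structure has C6-N2 at 2.31 Å and S4-C3 at 2.42 Å at the transition state. The finished ring has C6-N2 at 1.37 Å at the product end of the path and S4-C3 at 1.75 Å.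

Lengths are one measure of progress, and bond orders are another. Here, the bond orders are of Wiberg's kind, in the IAO basis and the charges are IAO charges, at B3LYP-D3(BJ)/def2-SVP. The bond order of S4-C3 at the transition state, 0.31, is larger than that of C6-N2, 0.20. C6-N2 has covered 15% of the way to its product bond order at the transition state, and S4-C3 has covered 26% of the way to its product bond order. The transition state also has a C6-N1 bond order of 2.23 and an N2-C3 bond order of 2.57. Between the two forming bonds the calculation finds a synchronicity of 0.74 at the transition state. The transition state is early.

Which partner gives electrons? Partner A has given up 0.18 e of charge at the transition state, and partner B has taken up 0.18 e of charge at the transition state.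

How high is the barrier? Energies are given in electronic energy at ωB97X-D/def2-TZVP//B3LYP-D3(BJ)/def2-SVP in the gas phase and a barrier is counted from the separated molecules, unless something else is named. In the calculation, keeping the structures of the saddle point and of the minima on both sides as B3LYP-D3(BJ)/def2-SVP gave them, the barrier in electronic energy above the separated molecules in the gas phase is 2.5 kcal/mol at B3LYP-D3(BJ)/def2-SVP, 3.0 kcal/mol at B3LYP-D3(BJ)/6-31G(d), 5.4 kcal/mol at M06-2X/6-31G(d) and 8.9 kcal/mol at ωB97X-D/def2-TZVP.

What does it cost to bend each partner into its shape at the saddle point? The electronic distortion energy of partner B at B3LYP-D3(BJ)/def2-SVP in the gas phase, 8.8 kcal/mol, is smaller than that of partner A, 13.4 kcal/mol. Against that cost stands an electronic interaction energy of -19.7 kcal/mol between the two distorted partners at the transition state at B3LYP-D3(BJ)/def2-SVP in the gas phase. The 13.4 kcal/mol of electronic energy to distort partner A, the 8.8 kcal/mol of electronic energy to distort partner B and the electronic interaction energy of -19.7 kcal/mol between them add up to the barrier of 2.5 kcal/mol in electronic energy above the separated molecules at B3LYP-D3(BJ)/def2-SVP in the gas phase.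

Where does the step end? The calculation closes it with a reaction energy that comes to -60.2 kcal/mol between the separate, relaxed molecules of the two sides, in electronic energy at ωB97X-D/def2-TZVP//B3LYP-D3(BJ)/def2-SVP in the gas phase.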